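`CC(C)C/[CH:4]=[CH:5]/[C:8](C)(C)[S:6][C:1]#[N:2]`

The bond to be made is N2-C4 and the bond to be broken is S6-C8, in the step `CC(C)C/[CH:4]=[CH:5]/[C:8](C)(C)[S:6][C:1]#[N:2]>>CC(C)C[C@H:4]([CH:5]=[C:8](C)C)[N:2]=[C:1]=[S:6]`. In the reactant, S6 links C8, which carries two methyl groups, to C1, and C1 is triply bonded to the terminal N2. C4 and C5 are joined by a double bond, and C4 carries the isobutyl group. In the product, N2 is attached to C4, and C1 stands between N2 and S6 with a double bond to each. C1-S6 rises to a double bond. C5-C4 drops to a single bond, and C8-C5 rises to a double bond. C4 is a stereocentre in the product as drawn.

The step drawn here, read from left to right, is a [3,3]-sigmatropic rearrangement of an allylic cyanate or thiocyanate to an isocyanate or isothiocyanate.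

The saddle point between the two minima has its reacting atoms in a ring of six atoms. That saddle point and the minima on both sides were optimised at B3LYP-D3(BJ)/def2-SVP, and each other level below is a single point on those geometries. How high does the saddle point stand above the reactant at each level? How far apart are the numbers from one level to the next? What is the energy of the product against the reactant at each level?

For all that comes next, unless the sentence names something else, read every energy as electronic energy at B3LYP-D3(BJ)/def2-SVP in the gas phase and every barrier as measured from the reactant at its lowest located minimum. Start with the shifts, counted from the geometry's own level. With the basis set kept and another functional in its place, from B3LYP-D3(BJ)/def2-SVP to PBE0-D3(BJ)/def2-SVP//B3LYP-D3(BJ)/def2-SVP the barrier, counted from the reactant at its lowest located minimum, rises by 3.4 kcal/mol; both barriers are in electronic energy in the gas phase. Next, with functional and basis set both changed, from B3LYP-D3(BJ)/def2-SVP to ωB97M-V/def2-TZVP//B3LYP-D3(BJ)/def2-SVP the barrier, counted from the reactant at its lowest located minimum, rises by 8.4 kcal/mol; both barriers are in electronic energy in the gas phase. The final two levels share one functional and differ in basis set. With the first of these basis sets, from B3LYP-D3(BJ)/def2-SVP to ωB97X-D/6-311+G(d,p)//B3LYP-D3(BJ)/def2-SVP the barrier, counted from the reactant at its lowest located minimum, rises by 6.5 kcal/mol; both barriers are in electronic energy in the gas phase. With the second, from B3LYP-D3(BJ)/def2-SVP to ωB97X-D/def2-TZVP//B3LYP-D3(BJ)/def2-SVP the barrier, counted from the reactant at its lowest located minimum, rises by 7.4 kcal/mol; both barriers are in electronic energy in the gas phase.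

Now the barriers themselves, in that order, the list opening with the geometry's own level and one further single point with the same functional. With the saddle point and the minima on both sides kept as optimised at B3LYP-D3(BJ)/def2-SVP, the barrier in electronic energy above the reactant at its lowest located minimum in the gas phase comes to 14.7 kcal/mol at B3LYP-D3(BJ)/def2-SVP, 13.7 kcal/mol at B3LYP-D3(BJ)/6-31G(d), 18.1 kcal/mol at PBE0-D3(BJ)/def2-SVP, 23.1 kcal/mol at ωB97M-V/def2-TZVP, 21.2 kcal/mol at ωB97X-D/6-311+G(d,p) and 22.1 kcal/mol at ωB97X-D/def2-TZVP.

Now the reaction energies, in the same order of levels. The geometry's own level has a -10.4 kcal/mol reaction energy in electronic energy between the reactant and the product, each at its lowest located minimum at B3LYP-D3(BJ)/def2-SVP in the gas phase, and the single point beside it has a -8.8 kcal/mol reaction energy in electronic energy between the reactant and the product, each at its lowest located minimum at B3LYP-D3(BJ)/6-31G(d)//B3LYP-D3(BJ)/def2-SVP in the gas phase. The next pair is a -11.9 kcal/mol reaction energy in electronic energy between the reactant and the product, each at its lowest located minimum at PBE0-D3(BJ)/def2-SVP//B3LYP-D3(BJ)/def2-SVP in the gas phase and a -3.8 kcal/mol reaction energy in electronic energy between the reactant and the product, each at its lowest located minimum at ωB97M-V/def2-TZVP//B3LYP-D3(BJ)/def2-SVP in the gas phase. The final two levels give a -8.2 kcal/mol reaction energy in electronic energy between the reactant and the product, each at its lowest located minimum at ωB97X-D/6-311+G(d,p)//B3LYP-D3(BJ)/def2-SVP in the gas phase and a -7.9 kcal/mol reaction energy in electronic energy between the reactant and the product, each at its lowest located minimum at ωB97X-D/def2-TZVP//B3LYP-D3(BJ)/def2-SVP in the gas phase.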